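`C[N:4]([C:5](OCC#N)=[O:1])[Si:7](C)(C)C>>C/[N:4]=[C:5](\OCC#N)[O:1][Si:7](C)(C)C`

`COCO[C:5](=[O:1])[N:4](C)[Si:7](C)(C)C>>COCO/[C:5]([O:1][Si:7](C)(C)C)=[N:4]\C`

The pair shown is made of two reactions of a single class: from left to right as drawn, a 1,3-shift of a silyl group from nitrogen to oxygen each time.

The same four atoms carry the change in the cyanomethyl member and in the methoxymethyl member: N4, C5, O1 and Si7. Si7 keeps its three methyl groups, N4 keeps its methyl group, and C5 stays bonded to N4 and O1. Each side of each reaction is a single molecule, and the two sides hold the same atoms. On the left-hand side, the silyl group stands on nitrogen and C5 is a carbonyl carbon. On the right-hand side, the silyl group stands on oxygen and C5 is double-bonded to nitrogen. The new bond is Si7-O1, and the Si7-N4 bond is lost. N4-C5 rises to a double bond, and C5-O1 drops to a single bond. The one group changed stands on the unlabelled oxygen of C5: a cyanomethyl group in the cyanomethyl member, a methoxymethyl group in the methoxymethyl member. It stands there on both sides of the reaction. That oxygen lies between the group and C5, so the group is on no atom whose bonds change and next to none.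

The level B3LYP-D3(BJ)/def2-SVP and the gas phase are common to the four reaction energies; neither kind of energy has structures of its own: structures and harmonic frequencies are those of B3LYP-D3(BJ)/def2-SVP; lower means more negative or less positive, and a lower member is named only where the two differ by more than 1.0 kcal/mol; both reaction energies are defined alike: the difference between the reactant and the product, each at its lowest located minimum, with the left-hand side subtracted; free energy is meant at 298.15 K, with each molecule as an ideal gas at 1 atm.

The reaction energies in electronic energy are 10.8 kcal/mol (the cyanomethyl member) and 10.6 kcal/mol (the methoxymethyl member); neither is named as the lower, since 0.2 kcal/mol is too close to call.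

For the reaction energy in free energy the calculation returns 10.2 kcal/mol for the cyanomethyl member and 8.6 kcal/mol for the methoxymethyl member: the methoxymethyl member is lower in reaction energy by 1.6 kcal/mol.

Run the methoxymethyl member's reaction forwards and the cyanomethyl member's backwards, on paper: the energy of that exchange is the methoxymethyl member's reaction energy less the cyanomethyl member's.

Between electronic energy and free energy the shifts in reaction energy are -0.6 kcal/mol for the cyanomethyl member, -2.0 kcal/mol for the methoxymethyl member; the difference was -0.2 kcal/mol and becomes -1.6 kcal/mol: a change of 1.4 kcal/mol.

For this class the count runs over 216 pairs, which draw on 160 reactions: one reaction energy shifts by 0.9 kcal/mol and a pair's difference by 0.5 kcal/mol (median sizes); in eight pairs out of ten the difference changes by 1.0 kcal/mol at most; of 95 pairs with a lower member in electronic energy, that member is still the lower in free energy in 66, the other one in none, and the call is too close in 29; this pair was itself counted.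

Looking ahead to the next pair of this class, the difference in electronic energy serves as the estimate in free energy, to within 1.0 kcal/mol eight times out of ten; of the 95 ranked pairs the ranking survives in 66; one reaction energy alone shifts by 0.9 kcal/mol in the median, more than the 0.5 kcal/mol of a difference but short of double; the counts compare one setting with the other and give no verdict on the harmonic treatment.

The rule, applied to this pair, misses by 1.4 kcal/mol, outside the 1.0 kcal/mol allowed; and a ranking is possible in free energy (the methoxymethyl member lower) but not in electronic energy.

How often such an estimate holds was counted on some computed cases of the class; for further cases it may hold less often.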